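`CO[C:6]([O:1][CH2:4][C:5](c1ccc(Cl)cc1)=[CH2:3])=[S:7]>>CO[C:6](=[O:1])[S:7][CH2:3][C:5](c1ccc(Cl)cc1)=[CH2:4]`

`COc1cccc([C:5](=[CH2:3])[CH2:4][O:1][C:6](OC)=[S:7])c1>>COc1cccc([C:5]([CH2:3][S:7][C:6](OC)=[O:1])=[CH2:4])c1`

Taken from left to right as drawn, the one reaction is a [3,3] rearrangement of an O-allylic thiono compound to the S-allylic thiolo compound, drawn as one step and so is the other.

The single change between the two structures is the group on C5: a 4-chlorophenyl group in the 4-chlorophenyl member, a 3-methoxyphenyl group in the 3-methoxyphenyl member. On the left-hand side of each reaction stands the O-allylic thiono compound. There C6 carries S7 by a double bond and O1 by a single bond, O1 is bonded to the methylene carbon C4, C4 is bonded to C5, and C5 is bonded to the methylene end C3 by a double bond. On the right-hand side stands the S-allylic thiolo compound, and the changes are the same in both members. S7-C3 is a new bond on this side, and O1-C4 is gone. C6-O1 rises to a double bond and S7-C6 drops to a single bond. C4-C5 rises to a double bond and C5-C3 drops to a single bond. The changed group sits on C5 on both sides, and C5 is itself an atom whose bonds change. The phenyl ring is joined to C5 through one ring carbon. The chlorine of the 4-chlorophenyl member stands three ring bonds from that carbon, and the methoxy group of the 3-methoxyphenyl member stands two ring bonds from it.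

Two reaction energies within 1.0 kcal/mol of each other are too close to call; otherwise the more negative one is named as the lower; a reaction energy is, for both members, the difference between the reactant and the product, each at its lowest located minimum, left-hand side subtracted from right-hand side; reactants and products keep the structures optimised at B3LYP-D3(BJ)/def2-SVP, at whichever level their energy is computed; what is compared throughout is the electronic reaction energy in the gas phase.

The reaction energies at B3LYP-D3(BJ)/def2-SVP are -14.5 kcal/mol (the 4-chlorophenyl member) and -16.5 kcal/mol (the 3-methoxyphenyl member); the 3-methoxyphenyl member's reaction energy is the lower of the two, by 2.0 kcal/mol.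

At B3LYP-D3(BJ)/def2-TZVP, -17.0 kcal/mol is computed as the reaction energy of the 4-chlorophenyl member, -18.4 kcal/mol as that of the 3-methoxyphenyl member; the difference comes to 1.4 kcal/mol, and the lower value belongs to the 3-methoxyphenyl member.

On paper, the 3-methoxyphenyl member's reaction forwards and the 4-chlorophenyl member's backwards add up to an exchange, whose energy is the 3-methoxyphenyl member's reaction energy less the 4-chlorophenyl member's.

The shifts from B3LYP-D3(BJ)/def2-SVP to B3LYP-D3(BJ)/def2-TZVP are -2.5 kcal/mol (the 4-chlorophenyl member) and -1.9 kcal/mol (the 3-methoxyphenyl member); the difference between the two changes by 0.6 kcal/mol, from -2.0 kcal/mol to -1.4 kcal/mol.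

From 121 reactions of this class 143 pairs were formed and counted: this change of level shifts a reaction energy by 2.5 kcal/mol and the difference within a pair by 0.4 kcal/mol, median sizes; in eight pairs out of ten the difference changes by at most 0.7 kcal/mol; 64 pairs can be ranked at B3LYP-D3(BJ)/def2-SVP, and at B3LYP-D3(BJ)/def2-TZVP the ranking is unchanged in 52, reversed in none and lost, as too close, in 12; this pair was itself counted.

If the pair is a new one of this class, the difference at B3LYP-D3(BJ)/def2-SVP serves as the estimate at B3LYP-D3(BJ)/def2-TZVP, to within 0.7 kcal/mol eight times out of ten; in 52 of the 64 ranked pairs the lower member stays the same; the 0.4 kcal/mol of a difference compares with 2.5 kcal/mol for a reaction energy on its own: at least double; the counts compare one setting with the other and give no verdict on either level.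

Held against that rule, this pair's difference changes by 0.6 kcal/mol, within the rule's 0.7 kcal/mol; and the 3-methoxyphenyl member keeps the lower reaction energy from B3LYP-D3(BJ)/def2-SVP to B3LYP-D3(BJ)/def2-TZVP.

How often such an estimate holds was counted on some computed cases of the class; for further cases it may hold less often.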